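Question: given only the reaction `C[C:5]([O:2][C:9](C)=O)=[C:8]=N>>C[C:5](=[O:2])[C:8](=N)[C:9](C)=O`, what does the transition state of this acyl shift look like, how high is its barrier, and how does a blind forecast compare with the calculation?

The forecaster thought at once of an intramolecular acyl transfer when it saw the two structures. The reactant is `C[C:5]([O:2][C:9](C)=O)=[C:8]=N` and the product is `C[C:5](=[O:2])[C:8](=N)[C:9](C)=O`. In the drawn structures the acetyl carbon C9 is bonded to O2 in the reactant and to C8 in the product. C9-O2 breaks. C8-C9 forms. C8-C5 drops to a single bond, and C5-O2 rises to a double bond. The reacting atoms O2, C5, C8 and C9 make up a ring of four atoms at the transition state.

The forecaster reasoned that both bond changes would happen in one motion within that four-membered arrangement. It reasoned that such a ring would be geometrically cramped, and that the orbitals at C8 and C9 could not align well. The forecaster pictured O2 stretching its bond to C9 while C9 would pyramidalise under attack. For these reasons the barrier was expected to be high. The forecaster also judged the product to be the more stable side, and it thought that this driving force would pull the transition state toward the reactant side. It reasoned, however, that the constrained ring would keep the transition state from being early, so the position it expected was central. The forming bond was expected to be long at that point, and the breaking bond was expected to be stretched beyond a normal ester carbon-oxygen bond.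

Now the geometry from the calculation. The saddle point shows C9-O2 at 1.69 Å and C8-C9 at 2.06 Å at the transition state. To put the bonding in numbers a convention is needed: charges are IAO charges and bond orders are Wiberg bond orders in the IAO basis, at B3LYP-D3(BJ)/def2-SVP on the data set's geometries. For the two bonds that are made and broken the calculation gives a bond order of 0.56 for C9-O2 at the transition state and a bond order of 0.35 for C8-C9. On how far each has changed: C9-O2 has made 50% of its change in bond order, and C8-C9 has made 36% of its change in bond order. As a single figure for the pair, on average the two forming and breaking bonds stand at 43% of their change in bond order. The two other bonds of the ring come out with a bond order of 1.31 for C8-C5 and a bond order of 1.33 for C5-O2. The charge distribution in the ring has C9 with a charge of 0.44 e, C8 with a charge of -0.03 e and O2 with a charge of -0.36 e.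

The question of height comes next, and it needs a convention as well: unless something else is named, an energy here is an electronic energy at B3LYP-D3/TZVP in the gas phase, and a barrier is counted from the reactant as the data set optimised it on its own. The energies are the RGD1 data set's own, at B3LYP-D3/TZVP; the set assigned the saddle point to this reaction with a trained classifier and reports no path followed from it at a DFT level; bond orders and charges are ours, at B3LYP-D3(BJ)/def2-SVP on the data set's geometries. The data set lists this step in the opposite direction: the side told here as the reactant is the one that it lists as the product, and the barrier told here is counted from the data set's own energies of the saddle point and of that side. For the acyl shift the calculation gives a 41.3 kcal/mol barrier in electronic energy at B3LYP-D3/TZVP in the gas phase (above the reactant as the data set optimised it on its own). Between the two sides the calculation gives a reaction energy of -14.2 kcal/mol in electronic energy at B3LYP-D3/TZVP in the gas phase (between the molecules of the two sides, each as the data set optimised it on its own). For the way back the calculation gives a reverse barrier in electronic energy at B3LYP-D3/TZVP in the gas phase (above the product as the data set optimised it on its own) that comes to 55.5 kcal/mol.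

The verdicts are taken item by item. On the height: the blind forecast of 34.0 kcal/mol for the barrier in electronic energy at B3LYP-D3/TZVP in the gas phase (above the reactant as the data set optimised it on its own) lies 7.3 kcal/mol under the calculated value. On the position of the transition state: the blind forecast that the transition state would be central holds: the transition state is central. On the breaking bond: the blind forecast of 1.85 Å for C9-O2 at the transition state is 0.16 Å longer than the calculated value. On the forming bond: the forecast of 2.05 Å for C8-C9 is 0.01 Å shorter than the calculated value and counts as a hit.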